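Let us start with what is drawn on the board. On one side stands `[N-:8]=[N+:7]=[O:1]`, a chain of three atoms, with the formal positive charge on the central N7, the formal negative charge on N8 and O1 at the other end. On the other side stands the alkene `CC(=O)N[CH:2]=[CH2:5]`. Its C2 carries the acetamido nitrogen and one hydrogen, and its C5 is a methylene end. The carbonyl and the methyl group of the acetamido group sit one and two atoms further out from that nitrogen.

The two ends of the chain have to meet the two alkene carbons, and we can pair them in two ways. One pairing is `[N-:8]=[N+:7]=[O:1].CC(=O)N[CH:2]=[CH2:5]>>CC(=O)N[C@@H:2]1[N:8]=[N:7][O:1][CH2:5]1`. Here O1-C5 forms and N8-C2 forms, and the ring carbon that bears the acetamido nitrogen ends up bonded to N8 in `CC(=O)N[C@H]1CON=N1`. This is the substituted carbon at nitrogen path. The other pairing is `[N-:8]=[N+:7]=[O:1].CC(=O)N[CH:2]=[CH2:5]>>CC(=O)N[C@H:2]1[O:1][N:7]=[N:8][CH2:5]1`. Here O1-C2 forms and N8-C5 forms, and the ring carbon that bears the acetamido nitrogen ends up bonded to O1 in `CC(=O)N[C@@H:2]1[CH2:5][N:8]=[N:7][O:1]1`. This is the substituted carbon at oxygen path. On both paths C2-C5 drops to a single bond, O1-N7 drops to a single bond, and the new ring has five atoms.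

What would one expect from these structures alone? The forecaster reasoned that the chain would be a weak and rather electron-poor partner. It reasoned that the acetamido nitrogen would push electron density onto C5. The forecaster expected that the filled alkene orbital would be concentrated on C5 and would meet the empty orbital of the chain. It thought that this empty orbital would have its largest lobe on N8, and that the oxygen would be a poor acceptor for a carbon nucleophile. The forecaster argued that pairing C5 with N8 would suit both charges and orbitals, while the opposite pairing would suit neither. It thought that the acetamido nitrogen and the ring oxygen on the same carbon C2 would lower the transition state somewhat further. The forecaster expected that the substituted carbon at oxygen path would have the lower barrier. It reasoned that a weak partner of this kind would show only modest discrimination between the two pairings. The forecaster guessed a figure for the gap between the two barriers.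

Unless the sentence names something else, read every energy as electronic energy at ωB97M-V/def2-TZVP on geometries from B3LYP-D3(BJ)/def2-SVP in the gas phase and every barrier as measured from the separated molecules. The blind forecast that the substituted carbon at oxygen path would have the lower barrier holds: the barrier in electronic energy above the separated molecules at ωB97M-V/def2-TZVP//B3LYP-D3(BJ)/def2-SVP in the gas phase on the substituted carbon at oxygen path, 28.0 kcal/mol, is lower than that on the substituted carbon at nitrogen path, 33.2 kcal/mol. On the size of the margin, the blind forecast of 3.0 kcal/mol for the gap by which the substituted carbon at oxygen path would lie below the other, both barriers taken in electronic energy above the separated molecules at ωB97M-V/def2-TZVP//B3LYP-D3(BJ)/def2-SVP in the gas phase, came out 2.2 kcal/mol too small.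

Now we set the two saddle points side by side, and the barrier in electronic energy above the separated molecules at ωB97M-V/def2-TZVP//B3LYP-D3(BJ)/def2-SVP in the gas phase of the substituted carbon at nitrogen path lies 5.2 kcal/mol above that of the substituted carbon at oxygen path. The substituted carbon at oxygen path is favoured over the substituted carbon at nitrogen path, of the paths computed. What about the two ring products? The reaction energy in electronic energy between the separate, relaxed molecules of the two sides at ωB97M-V/def2-TZVP//B3LYP-D3(BJ)/def2-SVP in the gas phase on the substituted carbon at oxygen path, -11.4 kcal/mol, is lower than that on the substituted carbon at nitrogen path, -8.0 kcal/mol.

We go back to the transition states, where the reacting atoms form a ring of five atoms on each path. Bond orders are Wiberg bond orders in the IAO basis, at B3LYP-D3(BJ)/def2-SVP. How far have the new bonds come on the substituted carbon at nitrogen path? O1-C5 has covered 43% of the way to its product bond order at the transition state of the substituted carbon at nitrogen path, and N8-C2 has covered 44% of the way to its product bond order. The transition state of the substituted carbon at nitrogen path is central.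

Then we turn to the other path and ask the same question. O1-C2 has covered 27% of the way to its product bond order at the transition state of the substituted carbon at oxygen path, and N8-C5 has covered 50% of the way to its product bond order. At the transition state of the substituted carbon at oxygen path, N8-C5 is further along than O1-C2, and the transition state of the substituted carbon at oxygen path is early.

Two comparisons go on the board beside these values. The mean share of their change in bond order that the two forming bonds have made at the transition state of the substituted carbon at oxygen path, 38%, is smaller than that at the transition state of the substituted carbon at nitrogen path, 44%. On the balance between the two new bonds, the synchronicity at the transition state of the substituted carbon at nitrogen path, 0.99, is larger than that at the transition state of the substituted carbon at oxygen path, 0.70.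

Last, we write up the barriers from the geometry calculations themselves, where the barrier in electronic energy above the separated molecules at B3LYP-D3(BJ)/def2-SVP in the gas phase on the substituted carbon at oxygen path, 22.0 kcal/mol, is lower than that on the substituted carbon at nitrogen path, 28.3 kcal/mol.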